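The forecaster could see the two drawn structures, the list of bonds that change, the method and the medium. It could see no energy, no distance and no geometry of the saddle point. The starting material is `[H]/N=C(/N)[C:8](=[O:1])/[N:7]=[N:9]/[H]`. In it the carbonyl carbon C8 carries the oxygen O1, an amidine group and the nitrogen N7, and N7 is doubly bonded to the terminal nitrogen N9, which carries a hydrogen. The product is `[H]/N=C(/N)[c:8]1[o:1][nH:9][n:7]1`. Here N9-O1 forms, so the chain of O1, C8, N7 and N9 closes on itself. The reacting atoms form a ring of four atoms at the transition state.

The forecaster pictured the step as a closure of this chain in which the terminal nitrogen would have to reach the oxygen across a tight angle. It reasoned that the small ring would be costly to make and that the new nitrogen-oxygen bond would be weak, so that the product should lie above the starting material in energy. The forecaster thought that the amidine group on the carbonyl carbon would do little to ease the closure. It reasoned that the lone pairs of the azo nitrogens would be poorly placed for attack on the oxygen, so that the skeleton would have to twist before the ends could meet. The forecaster concluded that the barrier should be that of a cyclisation which looks forbidden and builds a tense ring. The forecaster inferred that a climb of this sort should have a late transition state, with the ring largely made. For the new bond it expected a separation stretched beyond that of a ring single bond between nitrogen and oxygen.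

Start with the geometry of the saddle point. The optimised structure has a single imaginary frequency of 845i cm-1, and it shows an N9-O1 distance of 1.90 Å at the transition state. On this distance, the forecast of 1.90 Å for N9-O1 was exactly right, which counts as a hit. For reference, the closed ring has an N9-O1 distance of 1.47 Å at the product end of the path.

The next question is how the four bonds of the ring stand at that point. A word on terms: by bond order is meant the Wiberg bond order in the IAO basis, by charge the IAO charge, at B3LYP-D3(BJ)/def2-SVP. The new bond shows a bond order of 0.59 for N9-O1 at the transition state, and beside it stands a bond order of 1.37 for N9-N7. The other two ring bonds show a bond order of 1.46 for N7-C8 and a bond order of 1.31 for C8-O1. As for the course of the change, along the path the bonds change in one stage. In terms of progress, N9-O1 has made 60% of its change in bond order at the transition state. The blind forecast that the transition state would be late holds: the transition state is late.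

The charges at the two ends of the new bond can be read side by side. The terminal nitrogen carries -0.21 e on N9 at the reactant end of the path and -0.07 e on N9 at the transition state. The oxygen carries -0.36 e on O1 at the reactant end of the path and -0.36 e on O1 at the transition state.

What remains is the energy. The convention is this: barriers are counted from the minimum at the reactant end of the path; unless something else is named they are given in electronic energy, in the gas phase, at ωB97M-V/def2-TZVP//B3LYP-D3(BJ)/def2-SVP. Across the whole step the calculation finds a reaction energy in electronic energy between the minima at the two ends of the path at ωB97M-V/def2-TZVP//B3LYP-D3(BJ)/def2-SVP in the gas phase that comes to 34.7 kcal/mol. The climb to the saddle point comes out as a 57.4 kcal/mol barrier in electronic energy above the minimum at the reactant end of the path at ωB97M-V/def2-TZVP//B3LYP-D3(BJ)/def2-SVP in the gas phase. Against that figure, the blind forecast of 45.0 kcal/mol for the barrier in electronic energy above the minimum at the reactant end of the path at ωB97M-V/def2-TZVP//B3LYP-D3(BJ)/def2-SVP in the gas phase was 12.4 kcal/mol too low.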